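How far can the drawn structures alone carry you on this step, before any calculation?

The forecaster could see the structures, the bonds that change, the level, the medium and what was asked; every number of the calculation stayed hidden from it. The reaction as drawn is `C/[N+:2]([CH2-:8])=[CH:1]\[C:9](C)=O.COC(=O)C[C:6]#[CH:5]>>COC(=O)C[C:6]1=[CH:5][CH2:8][N:2](C)[C@@H:1]1[C:9](C)=O`. As drawn, from left to right, this step is a 1,3-dipolar cycloaddition of an azomethine ylide to an alkyne. Partner A is `[CH2-:8]/[N+:2](C)=[CH:1]/[C:9](C)=O`, which bears C1, N2, C8 and C9, and partner B is `[CH:5]#[C:6]CC(=O)OC`, which bears C5 and C6.

Begin with the drawing. C8 is a methylene end with a formal negative charge, and it is joined to N2, which carries a formal positive charge and a methyl group. N2 is double-bonded to C1, and C1 bears the acetyl group through C9. In partner B, C5 is the bare terminal carbon of the triple bond, and C6 carries a methylene arm that ends in the ester group. Two bonds must form, C1-C6 and C8-C5, and a ring closes through C1, N2, C8, C5 and C6.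

The forecaster reasoned that the two new bonds should be clearly unequal. It expected C8 to be a strongly nucleophilic terminus with no substituent, and it expected C5 to be just as free of any load. The forecaster reasoned that the highest occupied orbital of partner A should have its larger coefficient on C8, the carbon without the acetyl group. The forecaster expected the acetyl group to delocalize the charge on C1, and it expected C1-C6 to stay the longer bond while C8-C5 would be the shorter. It guessed a length for each of them on these lines.

The forecaster judged partner B an ordinary reaction partner, since a methylene would insulate its ester from the triple bond. It reasoned that the acyl stabilization of partner A would raise the barrier somewhat compared with a bare ylide. From these two points it guessed a figure for the barrier. It also expected a strongly exergonic reaction, because two pi bonds would be traded for two sigma bonds. The forecaster reasoned that this driving force would push the saddle point toward the reactants, and it concluded that the transition state would be early.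

From here on we follow the calculation, in which the level is ωB97X-D/def2-TZVP//B3LYP-D3(BJ)/def2-SVP in the gas phase, the energies are given in free energy (low modes after Grimme, 1 M) and a barrier is counted from the separated molecules, unless something else is named. The calculation finds a barrier that comes to 17.5 kcal/mol above the separated molecules, in free energy (low modes after Grimme, 1 M) at ωB97X-D/def2-TZVP//B3LYP-D3(BJ)/def2-SVP in the gas phase. The blind forecast of 22.0 kcal/mol for the barrier in free energy (low modes after Grimme, 1 M) above the separated molecules at ωB97X-D/def2-TZVP//B3LYP-D3(BJ)/def2-SVP in the gas phase lies 4.5 kcal/mol over the calculated value.

The saddle point has a single imaginary frequency of 373i cm-1, and along the path the bonds change in one stage. Take C8-C5 now: the optimised structure has C8-C5 measuring 2.22 Å at the transition state. The forecast of 2.22 Å for C8-C5 is exactly the calculated value and counts as a hit. Then C1-C6: the saddle point shows C1-C6 measuring 2.60 Å. The forecast of 2.48 Å for C1-C6 is 0.12 Å shorter than the calculated value and counts as a hit. For scale, the path ends with C8-C5 measuring 1.50 Å at the product end of the path and C1-C6 measuring 1.52 Å. In the motion across the saddle point, C8-C5 makes up 73% of the stretching of the two forming bonds in the imaginary mode, and C1-C6 makes up 27% of the stretching of the two forming bonds in the imaginary mode.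

By bond order is meant the Wiberg bond order in the IAO basis, by charge the IAO charge, at B3LYP-D3(BJ)/def2-SVP. How far have the bonds come at the saddle point? The structure there has a C8-C5 bond order of 0.31 at the transition state and a C1-C6 bond order of 0.19. Among the bonds already present it holds a C6-C5 bond order of 2.56, a C1-C9 bond order of 1.18 and a C8-N2 bond order of 1.38. In terms of progress, C8-C5 stands at 30% of its change in bond order, and C1-C6 stands at 19% of its change in bond order. On average the two forming bonds stand at 25% of their change in bond order. The blind forecast that the transition state would be early holds: the saddle point is early.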